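Start with the drawn reactant, `FC(F)/[CH:9]=[CH:8]/[CH2:1][O:6][CH:5]=[CH2:7]`, and ask what sits where. C9 carries the difluoromethyl group and is doubly bonded to C8. C8 is joined to the methylene carbon C1, and C1 to the oxygen O6. O6 also carries a vinyl group: C5 bears the oxygen, and C7 is the methylene end. The other carbons of the chain, C8, C1, C5 and C7, carry only hydrogen besides their chain neighbours. In the reactant C7 and C9 are linked only through C5, O6, C1 and C8, so the two atoms that must bond stand at the two ends of a six-atom chain, and the one substituent stands on one of them.

What has to change can also be read off. The C7-C9 bond forms and the O6-C1 bond breaks. C5-O6 rises to a double bond and C1-C8 rises to a double bond. C7-C5 drops to a single bond and C8-C9 drops to a single bond.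

Two rival paths share all of this, and the fork lies in the name of the transition state. In both, the reacting atoms form a ring of six atoms; in one path that ring is a boat, in the other a chair. The boat path ends at `[CH2:1]=[CH:8][C@@H:9]([CH2:7][CH:5]=[O:6])C(F)F`, the chair path at `[CH2:1]=[CH:8][C@H:9]([CH2:7][CH:5]=[O:6])C(F)F`; as drawn, the two products are mirror images, but the reactant is achiral, so each path gives both enantiomers and the hand drawn is arbitrary.

Any talk of how far a bond has come needs a yardstick: by bond order is meant the Wiberg bond order in the IAO basis, by charge the IAO charge, at B3LYP-D3(BJ)/def2-SVP. A drawing leaves several things open, and each needs its own answer. How far apart are C7 and C9 at each transition state, and how far has O6-C1 stretched? Which of the two has come further? How high is each barrier, and what goes with the gap, if there is one?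

Take the boat path first. The optimised structure has lengths of 2.40 Å for C7-C9 and 1.94 Å for O6-C1 at the boat transition state. Which of the two bonds has come further there? At the boat transition state, O6-C1 is further along than C7-C9.

The chair path gets the same two questions. Its transition state shows lengths of 2.33 Å for C7-C9 and 1.90 Å for O6-C1 at the chair transition state, and at the chair transition state, O6-C1 is further along than C7-C9. Where along the path does each saddle point lie? In the calculation, the transition state is central in both paths.

Heights are the next thing to establish. For what comes now, barriers are counted from the reactant at its lowest located minimum; unless something else is named they are given in electronic energy, in the gas phase, at ωB97M-V/def2-TZVP//B3LYP-D3(BJ)/def2-SVP. What do the two transition states come to? The calculation has it that from the chair path to the boat path the barrier in electronic energy above the reactant at its lowest located minimum at ωB97M-V/def2-TZVP//B3LYP-D3(BJ)/def2-SVP in the gas phase goes up by 4.8 kcal/mol, from 33.7 kcal/mol to 38.5 kcal/mol. Placed side by side, the chair path is favoured over the boat path, of the paths computed.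

What do the same two structures give at the level of the geometries? The barrier in electronic energy above the reactant at its lowest located minimum at B3LYP-D3(BJ)/def2-SVP in the gas phase on the boat path, 32.1 kcal/mol, is higher than that on the chair path, 28.1 kcal/mol.

Do the two product sides differ in energy? The reaction energy in electronic energy between the separate, relaxed molecules of the two sides at ωB97M-V/def2-TZVP//B3LYP-D3(BJ)/def2-SVP in the gas phase on the chair path, -18.3 kcal/mol, and that on the boat path, -18.3 kcal/mol, are about the same.

What about the charges at the two transition states? The two paths are about the same in the charge on O6, the charge on C1 and the charge on C9, all at the transition state. The atom left to examine is C7, which carries -0.33 e on C7 at the boat transition state and -0.31 e on C7 at the chair transition state.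

That leaves the geometry of the two saddle points, one bond at a time. For the bond being made, C7-C9 at the chair transition state, 2.33 Å, is shorter than that bond at the boat transition state, 2.40 Å. For the bond being broken, O6-C1 at the boat transition state, 1.94 Å, is longer than that bond at the chair transition state, 1.90 Å.

Does the C7-C9 distance at the transition state go along with the barrier in this pair?

In this pair the lower barrier in electronic energy above the reactant at its lowest located minimum at ωB97M-V/def2-TZVP//B3LYP-D3(BJ)/def2-SVP in the gas phase goes with the shorter C7-C9 distance at the transition state.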